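The difluoromethyl member: `FC(F)[C:9]1=[CH:4][C:5](=[O:1])[C:6](=[O:3])[O:2]1>>FC(F)[C:9]([CH:4]=[C:5]=[O:1])=[O:2].[C-:6]#[O+:3]`. The acetoxy member: `CC(=O)O[C:9]1=[CH:4][C:5](=[O:1])[C:6](=[O:3])[O:2]1>>CC(=O)O[C:9]([CH:4]=[C:5]=[O:1])=[O:2].[C-:6]#[O+:3]`. Taken from left to right as drawn, the one reaction is a loss of carbon monoxide from a furan-2,3-dione to an alpha-oxoketene and so is the other.

The single change between the two structures is the group on C9: a difluoromethyl group in the difluoromethyl member and, in the acetoxy member, an acetoxy group bound to C9 through its ester oxygen. The left-hand side of each reaction is one molecule built on a five-membered ring, which holds one ring oxygen and two neighbouring carbonyl groups. The right-hand side is two molecules: an open chain ending in a ketene, and carbon monoxide, made up of C6 and O3. Two bonds break, O2-C6 and C6-C5, and the ring is gone. No pair of atoms that stands unbonded on the left-hand side is bonded on the right-hand side. O2-C9 rises to a double bond, so C9 is a carbonyl carbon on the right-hand side. C5-C4 rises to a double bond, which completes the ketene at C4, C5 and O1. C4-C9 drops to a single bond. C6-O3 rises to a triple bond. On both sides the changed group stands directly on C9, an atom whose bonds change. O2 and C4 are the neighbours of C9 on the left-hand side, and C6 and C5 each lie one atom removed from it.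

The level B3LYP-D3(BJ)/def2-SVP and electronic energy are common to the four reaction energies; the four numbers rest on the structures optimised in the gas phase; either member's reaction energy is a difference between the separate, relaxed molecules of the two sides: right-hand side less left-hand side; a difference of 1.0 kcal/mol or less is too close to call; above that, the lower reaction energy is the more negative or less positive one. For the reaction energy in the gas phase the calculation returns 16.5 kcal/mol for the difluoromethyl member and 12.5 kcal/mol for the acetoxy member; the acetoxy member's reaction energy is the lower of the two, by 4.0 kcal/mol. The reaction energies in a conductor-like polarizable continuum model of toluene are 17.3 kcal/mol (the difluoromethyl member) and 12.9 kcal/mol (the acetoxy member): a difference of 4.4 kcal/mol, and the acetoxy member lies lower. The difference, the acetoxy member's reaction energy less the difluoromethyl member's, is what a formal exchange would cost or give: the acetoxy member's reaction forwards together with the difluoromethyl member's backwards. The shifts from the gas phase to the conductor-like model of toluene are +0.8 kcal/mol (the difluoromethyl member) and +0.4 kcal/mol (the acetoxy member); the difference was -4.0 kcal/mol and becomes -4.4 kcal/mol: a change of 0.4 kcal/mol. Within the class (341 counted pairs from 235 reactions), a pair's difference changes by a median of 0.2 kcal/mol, against 0.9 kcal/mol for a reaction energy alone, both as sizes; in eight pairs out of ten the change is 0.5 kcal/mol or less; a lower member is named in the gas phase in 196 pairs; in the conductor-like model of toluene that member stays lower in 190, gives way in none, and the call is too close in 6; this pair is part of that count. On a further pair from this class, the difference in the gas phase is kept as the estimate in the conductor-like model of toluene, with 0.5 kcal/mol either way covering eight cases out of ten; in 190 of the 196 ranked pairs the lower member stays the same; for a single reaction energy the median shift is 0.9 kcal/mol, two times the difference's 0.2 kcal/mol or more; whether the continuum model is right in itself, these counts do not say. This pair: a change of 0.4 kcal/mol in the difference, within the 0.5 kcal/mol that covers eight pairs in ten; in the gas phase as in the conductor-like model of toluene, the lower reaction energy belongs to the acetoxy member.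

How often such an estimate holds was counted on some computed cases of the class; for further cases it may hold less often.

B3LYP-D3(BJ)/def2-SVP puts the gas-phase reaction energies too high: on the same geometries ωB97M-V/def2-TZVP gives +9.9 kcal/mol for the difluoromethyl member and +5.4 kcal/mol for the acetoxy member.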